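`FC(F)(F)[C@@H:9]1[CH:5]=[N:1][CH2:8]1>>FC(F)(F)/[CH:9]=[CH:5]\[N:1]=[CH2:8]`

`CCOC(=O)[C@H:9]1[CH:5]=[N:1][CH2:8]1>>CCOC(=O)/[CH:9]=[CH:5]\[N:1]=[CH2:8]`

Read from left to right, both reactions drawn here are of one class: each is a four-electron ring opening of a 1-azetine.

One group is swapped between the two structures: the trifluoromethyl member carries a trifluoromethyl group on C9, and the ethoxycarbonyl member carries an ethoxycarbonyl group on that carbon. Everything else in the two drawings is the same, except that C9 is drawn with opposite configurations in the two starting materials, which does not affect the barriers. Each starting material is a small ring of four atoms, three carbons and one nitrogen. Going round it, the ring runs C9, C5, N1, C8 and back to C9, with a double bond between C5 and N1 and with C8 as a methylene carbon. In both reactions C9-C8 breaks and the ring opens. C9-C5 rises to a double bond, N1-C8 rises to a double bond, and C5-N1 drops to a single bond. The swapped group sits directly on C9, an atom that loses a ring bond. Each product is an open chain running from the methylene carbon C8 through N1 and C5 to C9, which still bears its group.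

All barriers here are electronic energies from one level, B3LYP-D3(BJ)/def2-SVP; which barrier is the lower is said only for gaps over 1.0 kcal/mol; the geometries come from the gas phase for both media; both members' barriers are counted from the reactant at its lowest located minimum.

In the gas phase the calculation gives 37.1 kcal/mol for the trifluoromethyl member and 31.6 kcal/mol for the ethoxycarbonyl member: the ethoxycarbonyl member has the lower one, by 5.5 kcal/mol.

The trifluoromethyl member's barrier stands at 37.5 kcal/mol and the ethoxycarbonyl member's at 31.1 kcal/mol in a conductor-like polarizable continuum model of acetonitrile; the gap is 6.4 kcal/mol, and the lower barrier is the ethoxycarbonyl member's.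

Set against the gas phase, the conductor-like model of acetonitrile moves the trifluoromethyl member's barrier by +0.4 kcal/mol and the ethoxycarbonyl member's by -0.5 kcal/mol: the gap (the ethoxycarbonyl member's barrier less the trifluoromethyl member's) goes from -5.5 kcal/mol to -6.4 kcal/mol and so moves by 0.9 kcal/mol.

With 399 pairs of 336 reactions of this class counted, the sizes of the moves have these medians: 0.4 kcal/mol for a barrier, 0.4 kcal/mol for a gap; for eight of ten gaps the move is 0.9 kcal/mol or less; counted over the 266 pairs whose gap is called in the gas phase: the same order in the conductor-like model of acetonitrile in 248, the other order in none, too close to call in 18; this pair is among those counted.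

For a further pair of this class, the gap in the conductor-like model of acetonitrile is estimated as the gap in the gas phase, plus or minus 0.9 kcal/mol in eight cases of ten; a barrier by itself moves by 0.4 kcal/mol in the median, no further than a gap (0.4 kcal/mol); these numbers leave aside how near the continuum model comes to the truth.

This pair's own move of the gap, 0.9 kcal/mol, lies within the 0.9 kcal/mol of eight in ten; and the order stands: the lower barrier is the ethoxycarbonyl member's in the gas phase and in the conductor-like model of acetonitrile.

How often such an estimate holds was counted on some computed cases of the class; for further cases it may hold less often.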